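The structures of `C[C:6](C#N)=[N+:4]=[N-:3].COC[C:8]#[N:2]>>COC[C:8]1=[N:2][N:3]=[N:4][C@@:6]1(C)C#N` put a methyl group and a cyano group on C6, the carbon end of the diazo unit. That unit runs from C6 through N4, which bears the formal positive charge, to the terminal N3, which bears the formal negative charge. The partner has C8 triple-bonded to N2, with a methoxymethyl group on C8. The cyano group on C6 stays outside the reacting atoms as drawn and is carried through unchanged.

Two bonds form, C6-C8 and N3-N2, and they close a five-membered ring in the product. C6-N4 drops to a single bond, and C8-N2 drops from a triple to a double bond. C6 ends as a ring carbon holding the methyl and cyano groups, and C8 keeps its methoxymethyl group.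

The step drawn here, read from left to right, is a 1,3-dipolar cycloaddition of a diazo compound to a cyano group.

The saddle point, where the reacting atoms form a ring of five atoms, and the minima on both sides were optimised at B3LYP-D3(BJ)/def2-SVP in gas phase. Every other level here is a single point on those geometries. How high is the barrier at each level, and how far apart do the levels lie? What does the reaction energy come to at each?

In this discussion, unless the sentence names something else, read every energy as electronic energy at B3LYP-D3(BJ)/def2-SVP in the gas phase and every barrier as measured from the separated molecules. Take the dispersion term ahead of any change of basis set: at B3LYP-D3(BJ)/def2-SVP, in electronic energy, the D3(BJ) dispersion term lowers the barrier, counted from the separated molecules, by 7.0 kcal/mol. Next comes a change of basis set alone: set against B3LYP-D3(BJ)/def2-SVP, B3LYP-D3(BJ)/6-31G(d)//B3LYP-D3(BJ)/def2-SVP lowers the barrier, counted from the separated molecules, by 2.0 kcal/mol; both barriers are in electronic energy in the gas phase. Two other functionals remain, each with a basis set of its own. For the first of them, set against B3LYP-D3(BJ)/def2-SVP, ωB97M-V/def2-TZVP//B3LYP-D3(BJ)/def2-SVP raises the barrier, counted from the separated molecules, by 3.3 kcal/mol; both barriers are in electronic energy in the gas phase. For the second, set against B3LYP-D3(BJ)/def2-SVP, ωB97X-D/6-311+G(d,p)//B3LYP-D3(BJ)/def2-SVP raises the barrier, counted from the separated molecules, by 3.3 kcal/mol; both barriers are in electronic energy in the gas phase.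

For the barriers themselves, in that order and opening with the geometry's own level, one set of structures, the saddle point and the minima on both sides as optimised at B3LYP-D3(BJ)/def2-SVP, gives a barrier in electronic energy above the separated molecules in the gas phase of 18.7 kcal/mol at B3LYP-D3(BJ)/def2-SVP, 25.7 kcal/mol at B3LYP/def2-SVP, 16.7 kcal/mol at B3LYP-D3(BJ)/6-31G(d), 22.0 kcal/mol at ωB97M-V/def2-TZVP and 22.0 kcal/mol at ωB97X-D/6-311+G(d,p).

The balance between the two sides of the step comes next, in the same order of levels. The calculation arrives at a reaction energy of -6.7 kcal/mol between the separate, relaxed molecules of the two sides, in electronic energy at B3LYP-D3(BJ)/def2-SVP in the gas phase. Next comes a reaction energy of 0.0 kcal/mol between the separate, relaxed molecules of the two sides, in electronic energy at B3LYP/def2-SVP//B3LYP-D3(BJ)/def2-SVP in the gas phase. The change of basis set gives a reaction energy of -9.5 kcal/mol between the separate, relaxed molecules of the two sides, in electronic energy at B3LYP-D3(BJ)/6-31G(d)//B3LYP-D3(BJ)/def2-SVP in the gas phase. The remaining two levels give a reaction energy of -11.3 kcal/mol between the separate, relaxed molecules of the two sides, in electronic energy at ωB97M-V/def2-TZVP//B3LYP-D3(BJ)/def2-SVP in the gas phase and a reaction energy of -10.2 kcal/mol between the separate, relaxed molecules of the two sides, in electronic energy at ωB97X-D/6-311+G(d,p)//B3LYP-D3(BJ)/def2-SVP in the gas phase.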